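Look at the drawing with me and read off what sits on the reacting atoms: `COC(=O)C[C@H](C)[CH:8]=[O+:4][BH-:1](C)C>>COC(=O)C[C@H](C)[CH2:8][O:4][B:1](C)C`. What does B1 carry on the left? You see two methyl groups, H1 and O4, and B1 bears the formal minus charge of the drawing. What does C8 carry? It has one hydrogen of its own, a double bond to O4, and a stereocentre next door, the carbon with a methyl group and a methylene that leads on to the methyl ester. O4 bears the formal plus charge. As drawn, from left to right, this step is a hydride shift from boron to carbon in the Lewis adduct of a borane and a carbonyl compound. What is each molecule, then? On the left you have an aldehyde whose oxygen, O4, is bonded to the boron of dimethylborane. On the right you have an alkoxy dimethylborane: C8 is now a methylene, joined through O4 to B1, and the drawing shows no formal charge. Which bond is new on the product side? H1-C8 forms, with H1 passing from boron to carbon. Which bond is gone? B1-H1 breaks. C8-O4 drops to a single bond. B1 ends with three bonds as drawn, and C8 now has two hydrogens. All energies are electronic energies in the gas phase; reaction energies are differences between the reactant and the product, each at its lowest located minimum; both levels are run on one set of geometries, from B3LYP-D3(BJ)/def2-SVP. At M06-2X/def2-TZVP this step's reaction energy is -47.5 kcal/mol; at ωB97M-V/def2-TZVP it is -45.3 kcal/mol; that is a shift of +2.2 kcal/mol. Among the 253 steps counted for this class, the median shift is +2.2 kcal/mol, with eight of ten between +1.8 kcal/mol and +2.6 kcal/mol; this step is among those counted and lies inside that span. As to a further step of the class, its reaction energy at M06-2X/def2-TZVP plus 2.2 kcal/mol stands for the one at ωB97M-V/def2-TZVP, usually to within 0.4 kcal/mol, that span's farthest reach from its median; the margin is on the shift between the two levels alone, not on how accurate either level is. Worked on this step, -47.5 kcal/mol plus 2.2 kcal/mol makes -45.3 kcal/mol: the value at ωB97M-V/def2-TZVP, to the tenth.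

How often such an estimate holds was counted on some computed cases of the class; for further cases it may hold less often.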